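`CO[C:9]([O:5][C@@H:3](c1cccnc1)[CH:7]=[CH2:1])=[CH2:2]`

A: The bonds to account for are C2-C1 and O5-C3, in this step: `CO[C:9]([O:5][C@@H:3](c1cccnc1)[CH:7]=[CH2:1])=[CH2:2]>>CO[C:9](=[O:5])[CH2:2][CH2:1]/[CH:7]=[CH:3]\c1cccnc1`. C2-C1 forms and O5-C3 breaks.

B: What else changes in the drawing?

A: C9-O5 rises to a double bond, and so does C3-C7. C2-C9 drops to a single bond, and so does C7-C1. C9 carries the methoxy group on both sides of the arrow, and C3 carries the pyridine ring on both sides.

B: Name the class.

A: As drawn, from left to right, this step is a Claisen-type [3,3]-sigmatropic rearrangement of an allyl vinyl or allyl aryl ether, sulfide or amine.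

B: Where do the structures come from?

A: The saddle point and the minima on both sides were optimised at B3LYP-D3(BJ)/def2-SVP, in the gas phase. Every other level here is a single point on those structures. At the saddle point the reacting atoms form a ring of six atoms, a chair.

B: Then two questions are open. How high is the barrier at each level, and what reaction energy goes with it?

A: Start with the level of the geometry. Unless something else is named, barriers are counted from the reactant at its lowest located minimum and given in electronic energy, in the gas phase, at B3LYP-D3(BJ)/def2-SVP. Here the step has a barrier that comes to 20.5 kcal/mol above the reactant at its lowest located minimum, in electronic energy at B3LYP-D3(BJ)/def2-SVP in the gas phase. The product side shows a reaction energy that comes to -38.0 kcal/mol between the reactant and the product, each at its lowest located minimum, in electronic energy at B3LYP-D3(BJ)/def2-SVP in the gas phase.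

B: Change the functional and keep the basis set. What comes out?

A: On those structures the calculation now has a barrier that comes to 27.3 kcal/mol above the reactant at its lowest located minimum, in electronic energy at ωB97X-D/def2-SVP//B3LYP-D3(BJ)/def2-SVP in the gas phase. The product side shows a reaction energy that comes to -39.4 kcal/mol between the reactant and the product, each at its lowest located minimum, in electronic energy at ωB97X-D/def2-SVP//B3LYP-D3(BJ)/def2-SVP in the gas phase. In electronic energy in the gas phase, the change from B3LYP-D3(BJ)/def2-SVP to ωB97X-D/def2-SVP//B3LYP-D3(BJ)/def2-SVP raises the barrier, counted from the reactant at its lowest located minimum, by 6.8 kcal/mol.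

B: And with that functional kept and the basis set changed?

A: That level yields a barrier that comes to 26.2 kcal/mol above the reactant at its lowest located minimum, in electronic energy at ωB97X-D/def2-TZVP//B3LYP-D3(BJ)/def2-SVP in the gas phase. For the product side it has a reaction energy that comes to -38.8 kcal/mol between the reactant and the product, each at its lowest located minimum, in electronic energy at ωB97X-D/def2-TZVP//B3LYP-D3(BJ)/def2-SVP in the gas phase. In electronic energy in the gas phase, the change from B3LYP-D3(BJ)/def2-SVP to ωB97X-D/def2-TZVP//B3LYP-D3(BJ)/def2-SVP raises the barrier, counted from the reactant at its lowest located minimum, by 5.7 kcal/mol.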